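How high is the barrier to turning about the amide carbon-nitrogen bond in each of these two molecules? The energies and geometries were produced by OrbMol v2, which is a neural network potential. A model answer then turns to the drawings, `Brc1cc(C)cc[c:3]1[NH:6][C:1]([CH2:2][O:7]c1ccc(cc1)CC)=[O:5]` (molecule A) and `C1CCCc2c1cc(cc2)-c1o[c:12]([n:11]n1)[NH:10][C:14](=[O:9])[CH:13]1CC1` (molecule B). In each the step is a turn around the carbon-nitrogen bond in an N-aryl amide. At the moving part the drawings share one plan: a carbonyl carbon is joined to a nitrogen that carries a hydrogen and a ring atom. In molecule A that ring atom is C3 of a benzene ring, with a bromine on the neighbouring ring carbon and a methyl group across the ring from C3. In molecule B it is C12 of an oxadiazole ring, flanked by N11 and the ring oxygen. On the carbonyl side, C1 carries the methylene carbon C2, which leads through O7 to a benzene ring with an ethyl group across from O7, whereas C14 carries C13 of a cyclopropane ring. Further out, the far carbon of the oxadiazole ring carries a benzene ring fused to a second, saturated carbon ring. The molecules differ in more than the groups next to the axis. Take molecule A first, and read the energies before the geometry. Barriers start from the starting form, as gas-phase electronic energy. The calculation yields a climb of 17.6 kcal/mol to the saddle point for molecule A. One starting conformer of each molecule was followed. The profile also holds a barrier of 13.2 kcal/mol for the way back of molecule A. The step of molecule A ends 4.4 kcal/mol above its start. Now follow the atoms around the axis, beginning with the ends of the motion. The side of O5 of molecule A is held by C3 at the outset and by H6 at the finish. The dihedral angle O5-C1-N6-H6 of molecule A reads 119° at the top, against about 175° at the outset and about 10° at the finish. The torsion O5-C1-N6-C3 of molecule A reads -112° at the top, against about 10° at the outset and about -175° at the finish. At the top C3 and H6 of molecule A straddle the carbonyl plane and lean away from O5. The bond lengths and the shape at nitrogen come next. C1-N6 of molecule A goes from 1.36 Å at the outset to 1.43 Å at the top and to 1.36 Å at the finish. The angle sum at N6 of molecule A reads about 340° at the top, against 359° at the outset and 360° at the finish. C1-O5 of molecule A is 1.21 Å at the outset, 1.20 Å at the top and 1.22 Å at the finish, and C1-C2 of molecule A keeps the value 1.53 Å from start to end. The chain on the carbonyl side places the ether oxygen O7 within view of the amide hydrogen H6, and that pair deserves a line of its own. At the top the distance H6···O7 of molecule A comes to 2.7 Å; it is 2.2 Å at the outset and 3.8 Å at the finish. N6-C3 of molecule A turns as well on the way. The same reading order serves molecule B, and the energies again come first. Its profile presents a saddle point 12.5 kcal/mol above the start for molecule B. End minus start of molecule B comes to 0.7 kcal/mol, and the two count as level. The atoms around the axis follow. The side of O9 of molecule B is held by C12 at the outset and by H10 at the finish. The torsion angle O9-C14-N10-H10 of molecule B goes from about 170° at the outset to 65° at the top and to about 10° at the finish. At the outset the torsion angle O9-C14-N10-C12 of molecule B is about 5°, at the top -61°, at the finish about -175°. At the top both groups on N10 of molecule B lean toward O9, one on each face of the carbonyl plane. C14-N10 of molecule B reads 1.47 Å at the top, against 1.39 Å at the outset and 1.39 Å at the finish. The angle sum at N10 of molecule B goes from 359° at the outset to about 335° at the top and to 360° at the finish. C14-C13 of molecule B reads 1.47 Å at the top, against 1.49 Å at the outset and 1.48 Å at the finish. The twist about N10-C12 (zero when flat) of molecule B goes from about 20° at the outset to about 40° at the top and to about 35° at the finish. N10-C12 of molecule B turns as well on the way. Two notes on method come before the comparison. Each molecule has a single computed saddle point here, and more may exist. The reference behind the numbers also belongs in a full answer. OrbMol v2 mimics ωB97M-V/def2-TZVPD. Set side by side, the answer to the opening question reads as follows. The barrier of molecule A is 5.1 kcal/mol higher than that of molecule B.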